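Student: Which bonds have to be made and broken in `CO[C:4](=[CH2:8])[O:2][CH2:7]/[CH:1]=[CH:6]/C=O>>CO[C:4]([CH2:8][C@H:6](C=O)[CH:1]=[CH2:7])=[O:2]`?

Tutor: C8-C6 has to be made and O2-C7 has to be broken. The step drawn here, read from left to right, is a Claisen-type [3,3]-sigmatropic rearrangement of an allyl vinyl or allyl aryl ether, sulfide or amine. Let us read the left side atom by atom. The reactant `[CH2:8]=[C:4](OC)[O:2][CH2:7]/[CH:1]=[CH:6]/C=O` is an open chain. C8 is a terminal methylene carbon, joined by a double bond to C4. C4 also carries a methoxy group and O2. O2 links C4 to C7, a methylene carbon, and C7 is bonded to C1. C1 and C6 share a double bond, drawn trans, with C7 on C1 and a formyl group on C6. On the right side stands `[CH2:7]=[CH:1][C@@H:6](C=O)[CH2:8][C:4](=[O:2])OC`, also an open chain: a methyl ester that bears a formyl group and a vinyl group. C4-O2 rises to a double bond, and O2 is the carbonyl oxygen of the ester. C8-C4 drops to a single bond, and C8 is a methylene carbon between C4 and C6. C7-C1 rises to a double bond, and C7 is the methylene end of the vinyl group. C1-C6 drops to a single bond. C6 bears one hydrogen, the formyl group, C1 and C8, and it is drawn as a stereocentre of one configuration. Only the level of the energy changes: the geometries are those of B3LYP-D3(BJ)/def2-SVP; electronic energies in the gas phase are used throughout; by reaction energy is meant the difference between the reactant and the product, each at its lowest located minimum. At M06-2X/def2-TZVP this step's reaction energy is -31.7 kcal/mol; at ωB97M-V/def2-TZVP it is -34.6 kcal/mol: the reaction energy shifts by -2.9 kcal/mol. Among the 2,197 steps counted for this class, the shift has a median of -2.6 kcal/mol, eight of ten from -3.4 kcal/mol to -1.4 kcal/mol; this step, one of those counted, lies inside that span. On a further step of the class, take 2.6 kcal/mol off the value at M06-2X/def2-TZVP, and the result estimates its reaction energy at ωB97M-V/def2-TZVP; the margin is 1.2 kcal/mol, that span's farthest reach from its median; that margin is on the change of level alone. Applied to this step, the rule turns -31.7 kcal/mol into -34.3 kcal/mol (less 2.6 kcal/mol), against -34.6 kcal/mol at ωB97M-V/def2-TZVP; the difference, 0.3 kcal/mol, is inside the margin.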